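`OC[C:4](/[CH:5]=[CH:1]\[CH:6]=[CH2:7])=[CH2:2]>>OC[C:4]1=[CH:5][CH:1]=[CH:6][CH2:7][CH2:2]1`

`Fc1cc(F)cc([C:4](/[CH:5]=[CH:1]\[CH:6]=[CH2:7])=[CH2:2])c1>>Fc1cc(F)cc([C:4]2=[CH:5][CH:1]=[CH:6][CH2:7][CH2:2]2)c1`

Read from left to right, both reactions drawn here are of one class: each is a 6 pi electrocyclic ring closure.

One group separates the two structures: the hydroxymethyl member has a hydroxymethyl group on C4, and the 3,5-difluorophenyl member has a 3,5-difluorophenyl group there, a benzene ring with two fluorine atoms, joined to C4 through a ring carbon. The rest of the two starting molecules is the same. Each is an open chain of six carbons with three double bonds, a triene, and the chain runs C2, C4, C5, C1, C6, C7. C4-C2, C1-C5 and C7-C6 are the double bonds, C5-C4 and C6-C1 are the single bonds between them, and the middle double bond is drawn cis. Both chain ends, C2 and C7, are methylene carbons. The change is the same in both members. C7-C2 forms and joins the chain ends, and no bond breaks as drawn. C4-C2, C1-C5 and C7-C6 each drop to a single bond, and C5-C4 and C6-C1 each rise to a double bond. The changed group sits on C4, next to C2, one of the two atoms of the new bond, and C4 itself takes on no new partner. Each product is a six-membered ring holding two adjacent double bonds, a cyclohexadiene, with two neighbouring methylene carbons in the ring.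

Gaps of 1.0 kcal/mol or less are left uncalled; the barriers are given in electronic energy, all of them at B3LYP-D3(BJ)/def2-SVP; each structure is the one optimised in the gas phase, with the solvent model added by a single-point calculation; either member's barrier starts from the reactant at its lowest located minimum.

In the gas phase the calculation gives 26.0 kcal/mol for the hydroxymethyl member and 23.8 kcal/mol for the 3,5-difluorophenyl member; the gap is 2.2 kcal/mol, and the lower barrier is the 3,5-difluorophenyl member's.

In a conductor-like polarizable continuum model of toluene the barrier is 25.9 kcal/mol for the hydroxymethyl member and 23.7 kcal/mol for the 3,5-difluorophenyl member; the gap is 2.2 kcal/mol, and the lower barrier is the 3,5-difluorophenyl member's.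

The change from the gas phase to the conductor-like model of toluene moves the hydroxymethyl member's barrier by -0.1 kcal/mol and the 3,5-difluorophenyl member's by -0.1 kcal/mol; the gap, the 3,5-difluorophenyl member's barrier less the hydroxymethyl member's, stays at -2.2 kcal/mol: unchanged to the tenth.

With 108 pairs of 88 reactions of this class counted, by size, the median move is 0.1 kcal/mol for a barrier and 0.1 kcal/mol for a gap, and eight gaps of ten move by 0.3 kcal/mol or less; the order that is called in the gas phase, in 74 pairs, stands in the conductor-like model of toluene in 70, is turned round in none and is too close to call in 4; the count takes in this pair too.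

When a further pair of the class is taken up, take the gap in the gas phase as the estimate of the gap in the conductor-like model of toluene, usually to within 0.3 kcal/mol; a barrier's own median move, 0.1 kcal/mol, does not exceed a gap's 0.1 kcal/mol; these numbers are on the change of medium alone, not on how true the continuum model is.

The gap of this pair moves by 0.0 kcal/mol, which lies within the 0.3 kcal/mol that covers eight cases of ten; and the order stands: the lower barrier is the 3,5-difluorophenyl member's in the gas phase and in the conductor-like model of toluene.

How often such an estimate holds was counted on some computed cases of the class; for further cases it may hold less often.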